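Exam question: for the step `CN(C)C(=O)[C@H]1C[C@@H:6]2[CH:8]=[CH:9][C@H:1]1[N:5]=[N:4]2>>CN(C)C(=O)[C@H]1C[CH:6]=[CH:8][CH:9]=[CH:1]1.[N:4]#[N:5]`, how high is the barrier, and how far does that number differ from level to level?

Two bonds have to break, C6-N4 and N5-C1, and no bond forms between atoms that were apart. In the reactant, C6 and C1 are bridgeheads joined by three bridges of two atoms each: N4 and N5, C8 and C9, and the two ring carbons, one of which carries the dimethylamide group. With both bonds to nitrogen gone, N4 and N5 leave as a molecule with a triple bond. C6-C8 rises to a double bond, C1-C9 rises to a double bond, and C9-C8 drops to a single bond. What remains is a six-membered carbon ring with two double bonds, still bearing the dimethylamide group.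

The step drawn here, read from left to right, is a retro-Diels-Alder loss of dinitrogen from the bicyclic adduct of an azine and an alkene.

For the numbers that come now, the level is B3LYP-D3(BJ)/def2-SVP in the gas phase and the energies are given in electronic energy, unless something else is named; a barrier is counted from the reactant at its lowest located minimum. The saddle point and the minima on both sides were optimised at this level, and each other level is a single point on those geometries. What does each other level do to the barrier, and how high does the barrier then stand?

Start with the level that keeps the name of the functional and changes only the basis set. Going from B3LYP-D3(BJ)/def2-SVP to B3LYP-D3(BJ)/def2-TZVP//B3LYP-D3(BJ)/def2-SVP, in electronic energy in the gas phase, lowers the barrier, counted from the reactant at its lowest located minimum, by 1.2 kcal/mol. Then two levels bring in other functionals. Going from B3LYP-D3(BJ)/def2-SVP to PBE0-D3(BJ)/def2-TZVP//B3LYP-D3(BJ)/def2-SVP, in electronic energy in the gas phase, raises the barrier, counted from the reactant at its lowest located minimum, by 2.7 kcal/mol. The remaining level gives the last shift: going from B3LYP-D3(BJ)/def2-SVP to ωB97M-V/def2-TZVP//B3LYP-D3(BJ)/def2-SVP, in electronic energy in the gas phase, raises the barrier, counted from the reactant at its lowest located minimum, by 3.4 kcal/mol.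

Now the barriers themselves, in the same order of levels. With the saddle point and the minima on both sides kept as optimised at B3LYP-D3(BJ)/def2-SVP, the barrier in electronic energy above the reactant at its lowest located minimum in the gas phase comes to 6.4 kcal/mol at B3LYP-D3(BJ)/def2-SVP, 5.2 kcal/mol at B3LYP-D3(BJ)/def2-TZVP, 9.1 kcal/mol at PBE0-D3(BJ)/def2-TZVP and 9.8 kcal/mol at ωB97M-V/def2-TZVP.

What remains is the energy between the two sides of the reaction, the bicyclic reactant on one side and the ring with dinitrogen on the other. The step carries a reaction energy of -35.5 kcal/mol between the separate, relaxed molecules of the two sides, in electronic energy at B3LYP-D3(BJ)/def2-SVP in the gas phase. Next in the same order stands a reaction energy of -41.7 kcal/mol between the separate, relaxed molecules of the two sides, in electronic energy at B3LYP-D3(BJ)/def2-TZVP//B3LYP-D3(BJ)/def2-SVP in the gas phase. Then comes a reaction energy of -31.7 kcal/mol between the separate, relaxed molecules of the two sides, in electronic energy at PBE0-D3(BJ)/def2-TZVP//B3LYP-D3(BJ)/def2-SVP in the gas phase. The last entry is a reaction energy of -39.1 kcal/mol between the separate, relaxed molecules of the two sides, in electronic energy at ωB97M-V/def2-TZVP//B3LYP-D3(BJ)/def2-SVP in the gas phase.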